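Bonds to make and break, read off `FC(F)[c:5]1[cH:11][cH:8][cH:12][c:9]([O:3][CH2:10][CH:1]=[CH2:6])[cH:2]1>>FC(F)[C:5]1=[CH:2][C:9](=[O:3])[C@H:12]([CH2:6][CH:1]=[CH2:10])[CH:8]=[CH:11]1`: C12-C6 forms and O3-C10 breaks. As drawn, from left to right, this step is a Claisen-type [3,3]-sigmatropic rearrangement of an allyl vinyl or allyl aryl ether, sulfide or amine. The left side is an allyl aryl ether: a benzene ring with O3 on C9, and on O3 an allyl chain of three carbons. C10 is the methylene bound to oxygen, C1 the middle carbon, and C6 the terminal methylene, double-bonded to C1. C12 and C2 are the two ring carbons next to C9, each carrying one hydrogen, and the new bond goes to C12. A difluoromethyl group sits on C5, para to C12 and meta to C9. The right side is a cyclohexadienone, a six-membered carbon ring with C9 as its carbonyl carbon: C9-O3 rises to a double bond. C12 now has four single bonds, one of them to a hydrogen and one to the allyl chain through C6, and it is drawn as a stereocentre. In that chain C1-C6 drops to a single bond and C10-C1 rises to a double bond, which makes C10 the terminal methylene. C8-C11 and C5-C2 are the double bonds of the ring as drawn; C12-C8, C12-C9, C9-C2 and C11-C5 are single bonds. A reaction energy is the difference between the reactant and the product, each at its lowest located minimum; the two levels differ in how the energy is computed, not in the structures: the geometries are those of B3LYP-D3(BJ)/def2-SVP; electronic energies in the gas phase are used throughout. The reaction energy of this step is 13.5 kcal/mol at M06-2X/def2-TZVP, 10.2 kcal/mol at ωB97M-V/def2-TZVP; that is a shift of -3.3 kcal/mol. Among the 2,197 steps counted for this class, the shift has its median at -2.6 kcal/mol; -3.4 kcal/mol to -1.4 kcal/mol holds eight of ten; among those counted, this step lies inside that span. Given a further step of the class, its reaction energy at M06-2X/def2-TZVP less 2.6 kcal/mol stands for the one at ωB97M-V/def2-TZVP, allowing 1.2 kcal/mol, as far as that span reaches from the median; the margin is on the shift between the two levels alone, not on how accurate either level is. For this step the rule yields 13.5 kcal/mol less 2.6 kcal/mol, that is 10.9 kcal/mol, against 10.2 kcal/mol at ωB97M-V/def2-TZVP, a gap of 0.7 kcal/mol, inside the margin.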